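Which bonds have to change in `O[c:6]1o[cH:3][cH:5][cH:8]1>>O[C:6]12O[CH:3]1[CH:5]=[CH:8]2`, and what does each carbon carry once the change is done?

This step has one bond to make, C6-C3, and none to break outright, while C6-C8, C3-C5 and C8-C5 change their order. Steps of two public data sets, computed anew, with the same pattern of forming, breaking and order-changing bonds between the same elements make up its class.

Start with the reactant, `O[c:6]1[cH:8][cH:5][cH:3]o1`. It is a furan, a five-membered ring of four carbons and one oxygen, and it is a single molecule with no partner. Going round the ring you meet C6, the ring oxygen, C3, C5, C8, and then C6 again. Written with localised bonds, the ring has one double bond between C6 and C8 and another between C3 and C5, with a single bond between C5 and C8. C6 carries a hydroxyl group and no hydrogen. C3, C5 and C8 carry one hydrogen each, and the ring has no other substituent.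

C6 and C3 are the two carbons flanking the ring oxygen, and C6-C3 forms across the ring. C6-C8 drops to a single bond. C3-C5 drops to a single bond. C8-C5 rises to a double bond. The ring oxygen stays bonded to both of its carbons, and no hydrogen changes place. Both structures hold four carbons, two oxygens and four hydrogens.

The product, `O[C:6]12[CH:8]=[CH:5][CH:3]1O2`, is a bicycle with two new rings sharing the C6-C3 bond: a four-membered ring of carbons, which is a cyclobutene, and a three-membered ring of C6, C3 and the oxygen, which is an epoxide. C6 now bears the hydroxyl group at a ring fusion, C3 bears its hydrogen at the other ring fusion, and C5 and C8 each bear a hydrogen on the new double bond.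

Barriers from the minimum at the reactant end of the path, in electronic energy, in the gas phase, on geometries optimised at B3LYP-D3(BJ)/def2-SVP.

From M06-2X/def2-TZVP to ωB97M-V/def2-TZVP this step's barrier goes from 94.3 kcal/mol to 92.9 kcal/mol: by -1.4 kcal/mol.

Over 59 steps of the class, computed alike, that change has a median of -1.2 kcal/mol; its middle eight tenths run from -2.1 kcal/mol to -0.6 kcal/mol: this step lies inside that span.

In eight of ten or more of these steps the class's median, added to the barrier at M06-2X/def2-TZVP, gave the barrier at ωB97M-V/def2-TZVP to within 0.9 kcal/mol: on a next step of the class computed alike allow for that much.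

On this step itself 94.3 kcal/mol with the median added gives 93.1 kcal/mol, 0.2 kcal/mol from the 92.9 kcal/mol at ωB97M-V/def2-TZVP: within that allowance; taken as it is, the barrier at M06-2X/def2-TZVP misses that at ωB97M-V/def2-TZVP by 1.4 kcal/mol; this step is itself among the 59 steps counted.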